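Which bonds have to be made and which broken in `C/[N:5]=[N+:4](\C)[N-:6]c1ccc(F)cc1.FC(F)(F)[C:1]#[CH:9]>>C[N:5]1[N:4](C)[N:6](c2ccc(F)cc2)[CH:9]=[C:1]1C(F)(F)F`? Two bonds form, N5-C1 and N6-C9, and no pair of atoms bonded on the left is parted on the right. N5-N4 drops to a single bond. C1-C9 is a triple bond on the left and a double bond on the right. The two molecules you start from are `C/N=[N+](\C)[N-]c1ccc(F)cc1` and `C#CC(F)(F)F`, and the one you end with is `CN1C(C(F)(F)F)=CN(c2ccc(F)cc2)N1C`.

As drawn, from left to right, this step is a 1,3-dipolar cycloaddition of an azimine to an alkyne.

Take the azimine, labelled `C/[N:5]=[N+:4](\C)[N-:6]c1ccc(F)cc1`. Its chain of three nitrogens runs N5, N4, N6. What does each atom carry? N5 carries a methyl group and is joined to N4 by a double bond. N4, the middle atom of the chain, carries another methyl group and the formal positive charge. N6 carries the formal negative charge and a phenyl ring, and that ring has a fluorine atom para to N6.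

Now the alkyne, labelled `FC(F)(F)[C:1]#[CH:9]`. What sits on its two carbons? C1 carries the trifluoromethyl group, and C9 carries one hydrogen.

Which end goes to which? As drawn, N5, the end of the chain with the methyl group, bonds to C1, the carbon with the trifluoromethyl group. N6, the end of the chain with the aryl group, bonds to C9, the carbon with the hydrogen. You can see the outcome in the labelled product, `C[N:5]1[N:4](C)[N:6](c2ccc(F)cc2)[CH:9]=[C:1]1C(F)(F)F`. Both ends of the nitrogen chain are now tied to the two carbons, and a ring closes. Every atom of that ring keeps the group it brought along: the methyl groups stay on N5 and N4, the aryl group on N6, the trifluoromethyl group on C1 and the hydrogen on C9. The formal charges of the left side are absent from this drawing, where all three nitrogens are neutral. And at the saddle point? There the reacting atoms N5, N4, N6, C9 and C1 form a ring of five atoms.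

A bond's progress is the share made of its change in Wiberg bond order from end to end of the path; the energies, electronic, in the gas phase, at B3LYP-D3(BJ)/def2-SVP, count from the complex of the two partners.

The barrier comes to 15.9 kcal/mol, the reaction energy to -46.5 kcal/mol.

At the saddle point N5-C1 measures 2.10 Å (bond order 0.36) and N6-C9 measures 2.14 Å (bond order 0.34).

32%: so far, on the mean, the two forming bonds have come at the saddle point; over 158 steps of the class, computed alike, the median is 30%, and the middle eight tenths run from 28% to 32%: this step lies at the upper edge of that span, within a point of its end.

Cut in two at their median reaction energy, -51.5 kcal/mol, these steps stand so: the more downhill half has its saddle points at a median of 29%, the other half at 30%: within a point of each other: in this class the two halves do not part; this step is of the less downhill half.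

The 87 classes computed alike, cut in three by their median reaction energies: in the most downhill third (-107.9 kcal/mol to -31.5 kcal/mol) the classes' saddle points lie at a median of 27%, in the middle third at 39%, in the third at the uphill end (-9.5 kcal/mol to +39.7 kcal/mol) at 51%; this step's class, at -51.5 kcal/mol, is of the first third; for related steps textbooks know this direction, the more downhill the earlier the saddle point, as the Hammond postulate.

Eight of ten or more of the steps of this step's class keep within 2 points of its median; allow for as much on a next step of the class.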